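Begin with what the drawing of `CO[C:7]([O:9][CH2:2][C:4](OC(F)(F)F)=[CH2:5])=[CH2:3]` can tell. C7 carries a methoxy group, the oxygen O9 and the methylene end C3. O9 is bonded to the methylene carbon C2, and C2 is bonded to C4. C4 carries the trifluoromethoxy group and the second methylene end, C5. The methoxy group and the trifluoromethoxy group each stand on a reacting carbon, with O9 and C2 between those two carbons.

What must happen to these atoms comes from setting the two sides next to each other: `CO[C:7]([O:9][CH2:2][C:4](OC(F)(F)F)=[CH2:5])=[CH2:3]>>CO[C:7](=[O:9])[CH2:3][CH2:5][C:4](OC(F)(F)F)=[CH2:2]`. C3-C5 forms and O9-C2 breaks. C7-O9 rises to a double bond, C2-C4 rises to a double bond, C3-C7 drops to a single bond and C4-C5 drops to a single bond. The methoxy group stays on C7, now as part of an ester group, and the trifluoromethoxy group stays on C4.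

The atoms C3, C7, O9, C2, C4 and C5 form a ring of six at the transition state. The fork here lies in no bond at all: both paths make and break the very same bonds, from one reactant to one product. They go by two names, boat and chair, after the shape of that ring. Any talk of how far a bond has changed needs a yardstick: bond orders are Wiberg bond orders in the IAO basis, at B3LYP-D3(BJ)/def2-SVP. What has to be known before either name means anything? Of C3-C5 and O9-C2, which has come further on each path? How high does each saddle point stand above the common reactant? And do the two paths differ in how the bond changes are shared out?

Take the boat path. The calculation finds that O9-C2 is further along than C3-C5 at the boat transition state. How synchronous is the change there? The computed structure shows a synchronicity of 0.72 at the boat transition state.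

Now the chair path, asked the same two questions: at the chair transition state, O9-C2 is further along than C3-C5. The calculation adds a synchronicity of 0.77 at the chair transition state. Where along the path do these saddle points stand? Here, the transition state is early in both paths.

A height is still open, and energies need a convention of their own: unless something else is named, an energy here is an electronic energy at ωB97M-V/def2-TZVP on geometries from B3LYP-D3(BJ)/def2-SVP in the gas phase, and a barrier is counted from the reactant at its lowest located minimum. What separates the two names in energy? Going from the chair path to the boat path raises the barrier in electronic energy above the reactant at its lowest located minimum at ωB97M-V/def2-TZVP//B3LYP-D3(BJ)/def2-SVP in the gas phase by 2.6 kcal/mol, from 26.0 kcal/mol to 28.6 kcal/mol. What verdict do these two barriers carry? The chair path is favoured over the boat path, of the paths computed.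

How do the two transition states compare in bond progress? The two paths are about the same in the mean share of their change in bond order that the two forming and breaking bonds have made, the share of its change in bond order that C3-C5 has made and the share of its change in bond order that O9-C2 has made, all at the transition state. Does anything separate the paths at the product end? Both end at the one product, and the reaction energy in electronic energy between the separate, relaxed molecules of the two sides at ωB97M-V/def2-TZVP//B3LYP-D3(BJ)/def2-SVP in the gas phase on the chair path, -39.1 kcal/mol, and that on the boat path, -39.1 kcal/mol, are about the same.

One check remains: what does the method that produced the geometries say of the same two saddle points? The calculation reports that the barrier in electronic energy above the reactant at its lowest located minimum at B3LYP-D3(BJ)/def2-SVP in the gas phase on the chair path, 22.0 kcal/mol, is lower than that on the boat path, 23.6 kcal/mol.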